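Question: for the reaction `CO[C:4]1=[CH:2][C@@H:3](OC(C)(C)C)[C:6]1=O>>CO[C:4](/[CH:2]=[CH:3]/OC(C)(C)C)=[C:6]=O`, how high is the barrier, and on what does the quoted number depend?

The reactant is a four-membered ring. The methoxy group sits on C4, the tert-butoxy group sits on C3, and C6 carries the carbonyl oxygen. C2 carries a hydrogen and stands between C4 and C3. Comparing the two sides, C6-C3 breaks, C4-C2 drops to a single bond, and C2-C3 and C6-C4 each rise to a double bond.

The step drawn here, read from left to right, is an electrocyclic ring opening of a cyclobutenone to a vinylketene.

The forecaster reasoned that a donor on C3 should rotate outward and trim the barrier of the parent opening. It judged that the barrier should stand below that parent value. It reasoned that losing the four-membered ring should help the open form, and it expected the new ketene to pull the other way. The forecaster mistakenly expected the methoxy group on the ketene carbon to help the open form too, whereas an alkoxy group in fact destabilises a ketene. The forecaster concluded that the open form should lie above the reactant.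

Any answer needs a stated convention. What follows is electronic energy at ωB97M-V/def2-TZVP on geometries from B3LYP-D3(BJ)/def2-SVP in the gas phase wherever nothing else is named, with each barrier counted from the reactant at its lowest located minimum.

The answer to the question is a 28.8 kcal/mol barrier in electronic energy above the reactant at its lowest located minimum at ωB97M-V/def2-TZVP//B3LYP-D3(BJ)/def2-SVP in the gas phase. For the climb itself, the blind forecast of 25.0 kcal/mol for the barrier in electronic energy above the reactant at its lowest located minimum at ωB97M-V/def2-TZVP//B3LYP-D3(BJ)/def2-SVP in the gas phase lies 3.8 kcal/mol under the calculated value.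

The end of the path offers a second starting point, and from there the calculation arrives at a 28.8 kcal/mol barrier in electronic energy above the minimum at the reactant end of the path at ωB97M-V/def2-TZVP//B3LYP-D3(BJ)/def2-SVP in the gas phase.

The level of theory is the next variable. With the saddle point and the minima on both sides kept as optimised at B3LYP-D3(BJ)/def2-SVP, the barrier in electronic energy above the reactant at its lowest located minimum in the gas phase comes to 24.6 kcal/mol at B3LYP-D3(BJ)/def2-SVP, 24.5 kcal/mol at B3LYP/6-31G(d), 28.3 kcal/mol at M06-2X/6-311+G(d,p), 26.0 kcal/mol at PBE0-D3(BJ)/def2-TZVP and 28.8 kcal/mol at ωB97M-V/def2-TZVP.

Each of these can also be read as a shift against the level of the geometries. Going from B3LYP-D3(BJ)/def2-SVP to B3LYP/6-31G(d)//B3LYP-D3(BJ)/def2-SVP, in electronic energy in the gas phase, moves the barrier, counted from the reactant at its lowest located minimum, by 0.1 kcal/mol, which counts as about the same. Going from B3LYP-D3(BJ)/def2-SVP to M06-2X/6-311+G(d,p)//B3LYP-D3(BJ)/def2-SVP, in electronic energy in the gas phase, raises the barrier, counted from the reactant at its lowest located minimum, by 3.6 kcal/mol, and going from B3LYP-D3(BJ)/def2-SVP to PBE0-D3(BJ)/def2-TZVP//B3LYP-D3(BJ)/def2-SVP, in electronic energy in the gas phase, raises the barrier, counted from the reactant at its lowest located minimum, by 1.4 kcal/mol.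

One variable on the barrier is left. Going from the gas phase to a conductor-like polarizable continuum model of acetonitrile at B3LYP-D3(BJ)/def2-SVP, in electronic energy, moves the barrier, counted from the reactant at its lowest located minimum, by 0.3 kcal/mol, which counts as about the same, and going from the gas phase to the SMD (solvation model based on density) continuum model of acetonitrile at B3LYP-D3(BJ)/def2-SVP, in electronic energy, moves the barrier, counted from the reactant at its lowest located minimum, by 0.5 kcal/mol, which counts as about the same. The second solvent is treated by the same pair of models: going from the gas phase to a conductor-like polarizable continuum model of toluene at B3LYP-D3(BJ)/def2-SVP, in electronic energy, moves the barrier, counted from the reactant at its lowest located minimum, by 0.2 kcal/mol, which counts as about the same, and going from the gas phase to the SMD (solvation model based on density) continuum model of toluene at B3LYP-D3(BJ)/def2-SVP, in electronic energy, moves the barrier, counted from the reactant at its lowest located minimum, by 0.4 kcal/mol, which counts as about the same.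

What remains is where the step leads, which is the open form.

The two sides differ by a 12.3 kcal/mol reaction energy in electronic energy between the separate, relaxed molecules of the two sides at ωB97M-V/def2-TZVP//B3LYP-D3(BJ)/def2-SVP in the gas phase. The blind forecast of 3.0 kcal/mol for the reaction energy in electronic energy between the separate, relaxed molecules of the two sides at ωB97M-V/def2-TZVP//B3LYP-D3(BJ)/def2-SVP in the gas phase lies 9.3 kcal/mol under the calculated value. The path has a 12.3 kcal/mol reaction energy in electronic energy between the minima at the two ends of the path at ωB97M-V/def2-TZVP//B3LYP-D3(BJ)/def2-SVP in the gas phase. The path also has a 9.6 kcal/mol reaction energy in electronic energy between the minima at the two ends of the path at B3LYP-D3(BJ)/def2-SVP in the gas phase.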